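Start at the far end of this structure: `O=C(c1nc2c(-c3ccccc3)cccc2[nH]1)[NH:8][C:2]1([CH2:5]O)[CH2:1][CH2:4][CH2:3][CH2:7][CH2:6]1`. You meet a phenyl ring on the benzo half of a fused imidazole, and the imidazole carbon between its nitrogens carries a carbonyl. That carbonyl leads through the amide nitrogen N8 to C2, where the saturated ring begins. What moves here? No bond forms or breaks: this is a cyclohexane ring passing out of its chair. The ring runs C2-C6-C7-C3-C4-C1, and C2 also holds N8 and C5, the carbon of the hydroxymethyl arm. The origin of both energies and geometries is OrbMol v2 (a neural network potential). Which chair do you begin in? The chair is the one in which N8 on C2 is axial and C5 on C2 is equatorial. And where does the ring go? The ring sets out as a chair and finishes as a twist-boat.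

The forecaster began from the parent ring, where leaving the chair forces several ring torsions towards eclipsing through a half-chair-like crest. With all the substitution at C2, the path was judged likely to keep that quaternary centre out of the most eclipsed segment, which limited any added cost. The axial N8 had syn-axial contacts with hydrogens on C4 and C7, though these seemed mild, as the amide arm can rotate away, and the twist-boat was thought to relieve them. Against this, C5 was seen to lose its clean equatorial position and gain some crowding against the ring. The hydroxyl on C5 was expected to keep its hydrogen bond in both forms, and the phenyl-bearing heterocycle was treated as a spectator. The forecaster therefore settled on values a little below the parent ones.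

How high is the crest? Values are gas-phase electronic energy, counted from the starting minimum, if nothing else is said. The path out of the chair climbs to a saddle point 11.7 kcal/mol above the start in electronic energy. The path was traced from a single initial conformer. Add the thermal terms and you get 11.8 kcal/mol as the free energy of activation at 298 K (low modes after Grimme). And the forecast? The forecast of 10.0 kcal/mol for the barrier in electronic energy came out 1.7 kcal/mol too low. The potential stands in for ωB97M-V/def2-TZVPD. What about the far side of the crest? Counted from the start, the final form is 5.7 kcal/mol higher in electronic energy. The forecast of 4.8 kcal/mol for end minus start in electronic energy came out 0.9 kcal/mol too low. The free energy of the step at 298 K comes to 5.6 kcal/mol. From the twist-boat you face a barrier of 6.0 kcal/mol in electronic energy for the way back. Now follow the ring itself: the ring's puckering amplitude goes from 0.56 Å in the chair to 0.58 Å in the transition state and to 0.79 Å in the twist-boat. One caution for your reading: a chair with an axial group need not be the lower of the ring's two chairs. Other ways out of this chair, and the other chair, were not computed.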